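`[H]/N=C1\[C-:1](C)[C@@H:4](C)[N+:8]1=C`

Methyl groups stand on C1 and on C4 in the reaction as drawn, C4 also bears a hydrogen, and N8 bears a methylene group through a double bond: `[H]/N=C1\[C-:1](C)[C@@H:4](C)[N+:8]1=C>>[H]/N=C(\[C:1](C)=[CH:4]/C)[N:8]=C`. In this step a carbon-nitrogen bond breaks and a carbon-carbon single bond becomes a double bond; the steps of its class, steps that start from one molecule, taken from a public data set and computed anew, all share this pattern of bonds between the same elements. In the steps of one class the same bonds change and the same ones share an atom; the members have at most 10 non-hydrogen atoms.

What kind of molecule is the reactant? It is a four-membered ring of three carbons and one nitrogen, with an imine group on the ring carbon that carries no label. The imine nitrogen carries one hydrogen. C4 is drawn as a stereocentre.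

Where do the formal charges lie? C1 carries the negative charge and N8 the positive one. C1 and N8 are both bonded to the imine carbon, and C4 links them on the other side of the ring.

Which bonds change? C4-N8 breaks, and the ring opens. C1-C4 rises to a double bond.

What is new in the product? It is an open chain without formal charges, and the new double bond joins C1 and C4. N8 now has two neighbours, the imine carbon and the methylene carbon.

Gas phase, electronic energies, barriers from the minimum at the reactant end of the path; the geometries come from B3LYP-D3(BJ)/def2-SVP. Between M06-2X/def2-TZVP and ωB97M-V/def2-TZVP this step's barrier moves by -1.3 kcal/mol: from 17.6 kcal/mol to 16.3 kcal/mol. Of its class 87 steps are computed alike: for them that move has a median of -0.9 kcal/mol, and eight of ten lie between -1.5 kcal/mol and -0.3 kcal/mol: this step lies inside that span. With the median of the class added, the barrier at M06-2X/def2-TZVP met the one at ωB97M-V/def2-TZVP within 0.6 kcal/mol in eight of ten or more of the counted steps; the same sum and allowance serve for a next step computed alike. Taken as it is, this step's barrier at M06-2X/def2-TZVP misses the one at ωB97M-V/def2-TZVP by 1.3 kcal/mol; adding the median gives 16.7 kcal/mol and leaves 0.4 kcal/mol: within the allowance. The 87 steps counted include this step.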